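A: Looking at `C1(NC(c2n(c3[n:5]cccc3c2)-c2cc(F)c(c(c2)F)Cl)=O)CCC1.C=C[CH2:3][Br:4]>>c1(cc(F)c(c(F)c1)Cl)-n1c(cc2ccc[n+:5](c12)[CH2:3]C=C)C(NC1CCC1)=O.[Br-:4]`, the forecaster reasoned that N5 would use its in-plane lone pair on C3 from the back and expel bromide in one step.

B: What is the step as drawn?

A: As drawn, the step is a halide displacement at carbon by a pyridine-type ring nitrogen.

B: Which bonds must change?

A: N5-C3 forms and C3-Br4 breaks.

B: And what did the forecaster think that would cost?

A: The forecaster argued that two neutral molecules would become a cation and an anion, with only their mutual attraction to stabilise the separating charge.

B: Did anything on the allyl side count in favour of the reaction?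

A: The forecaster expected the vinyl group to help somewhat at C3.

B: And on the side of the substrate?

A: The forecaster reasoned that the twisted aryl ring on the neighbouring nitrogen would obstruct the line of approach to N5. That ring and the carboxamide group should also make N5 a weaker nucleophile. Attractive contacts with the large substrate should lower the apparent barrier.

B: What about the two lengths at the saddle point?

A: The forecaster expected a strongly stretched C3-Br4 bond. It expected N5-C3 to be fairly advanced and clearly longer than a finished bond. The obstruction at N5 should lengthen that bond slightly. The forecaster judged the barrier by weighing these effects against each other.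

B: Now the calculation. What stands behind it?

A: The neural network potential OrbMol v2 yielded energies and structures. Gas-phase electronic energy is meant, counted from the separated molecules, except where stated.

B: How high does the barrier lie?

A: The step carries a 27.7 kcal/mol barrier. The blind guess of 21.0 kcal/mol for the barrier was 6.7 kcal/mol too low. One starting conformer stands behind the barrier.

B: How far have the two changing bonds come at the transition state?

A: Wiberg bond orders and charges are from GFN2-xTB. The saddle point has an N5-C3 bond order of 0.39 at the saddle point beside a C3-Br4 bond order of 0.40.

B: And the bond to bromine, in actual distances?

A: The optimised structures have C3-Br4 at 1.96 Å at the reactant end of the path and C3-Br4 measuring 2.64 Å at the saddle point. For the leaving bromide, the forecast of 2.52 Å for C3-Br4 was 0.12 Å too short.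

B: Then the bond to the ring nitrogen?

A: The product side has N5-C3 at 1.49 Å at the end of the path, and the saddle point has N5-C3 measuring 1.92 Å in the transition structure. The guess of 2.03 Å for N5-C3 proved 0.11 Å too long. The potential was fitted to ωB97M-V with def2-TZVPD.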